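A: At the reactant end of the path stands `COc1ccccc1-[n:4]1[n:2][cH:5][n:6][n:3]1`, a tetrazole ring of four nitrogens and one carbon.

B: What hangs on that ring?

A: N4 carries the aryl group, a benzene ring with a methoxy group on the carbon next to the point of attachment. Going round the ring from N4, the atoms are N2, C5, N6 and N3, and N3 closes back onto N4. C5 alone bears a hydrogen.

B: And where does the step as drawn take it?

A: The whole step runs `COc1ccccc1-[n:4]1[n:2][cH:5][n:6][n:3]1>>COc1ccccc1[N-:4][N+:2]#[CH:5].[N:6]#[N:3]`. As drawn, from left to right, this step is a loss of dinitrogen from a 2-substituted tetrazole to a nitrile imine.

B: Which bonds does the ring have to give up?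

A: Two bonds break: C5-N6 and N4-N3. C5 and N4 are the two neighbours of N2, and N6 and N3 are bonded to each other. N6 and N3 leave as `N#N`.

B: And what stays on the aryl group?

A: The chain of N4, N2 and C5, drawn as `COc1ccccc1[N-:4][N+:2]#[CH:5]`. N4 has the negative formal charge, N2 the positive one, and the drawing has a triple bond at C5-N2.

B: To follow the path we need terms for the energies and the bond orders. What are they?

A: Unless the sentence names something else, read every energy as electronic energy at B3LYP-D3(BJ)/def2-SVP in the gas phase and every barrier as measured from the minimum at the reactant end of the path. The bond orders are of Wiberg's kind, in the IAO basis and the charges are IAO charges.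

B: Where do C5-N6 and N4-N3 stand near the reactant end?

A: At 2% of the stretch of the path in which the bonds change, the electronic energy at B3LYP-D3(BJ)/def2-SVP in the gas phase is 9.2 kcal/mol above the minimum at the reactant end of the path, with C5-N6 at 1.36 Å (bond order 1.32), N4-N3 at 1.44 Å (1.15).

B: Where does the transition state lie?

A: The transition state lies at 65% of the stretch of the path in which the bonds change.

B: How far have the two breaking bonds come at that point?

A: The two breaking bonds have made 69% of their change in bond order at the transition state, on average: by that measure (under 40% early, over 60% late) it is late; where it lies on the way, in per cent of the stretch, is another measure.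

B: What are the lengths of C5-N6 and N4-N3 there?

A: At 65% of the stretch of the path in which the bonds change, the electronic energy at B3LYP-D3(BJ)/def2-SVP in the gas phase is 38.3 kcal/mol above the minimum at the reactant end of the path, with C5-N6 at 1.77 Å (bond order 0.55), N4-N3 at 2.25 Å (0.27). From the point at 65% of that stretch the energy has 20.9 kcal/mol yet to fall to the minimum at the product end of the path. The calculation gives a 17.4 kcal/mol reaction energy in electronic energy between the minima at the two ends of the path at B3LYP-D3(BJ)/def2-SVP in the gas phase.

B: How high is the barrier at the transition state?

A: The climb comes out as a barrier of 38.3 kcal/mol in electronic energy above the minimum at the reactant end of the path at B3LYP-D3(BJ)/def2-SVP in the gas phase. Beside it, the calculation has a barrier of 47.4 kcal/mol in electronic energy above the minimum at the reactant end of the path at ωB97M-V/def2-TZVP//B3LYP-D3(BJ)/def2-SVP in the gas phase.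

B: Do C5-N6 and N4-N3 change together or one after the other?

A: Along the path C5-N6 lags behind N4-N3. N4-N3 has made half of its change by 31% of the stretch of the path in which the bonds change, and C5-N6 has made half of its change by 60% of that stretch. The path runs in two stages through a single transition state, with no minimum between them.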